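Bonds to make and break in `Cc1ccc([C:1](/[CH:3]=[CH:2]\[O:6][C:9](C)=O)=[O:4])cc1>>Cc1ccc(/[C:1](=[CH:3]/[CH:2]=[O:6])[O:4][C:9](C)=O)cc1`: O4-C9 forms and O6-C9 breaks. Reading the two sides: in the reactant the acetyl carbon C9 is bonded to O6, and O6 is the enol oxygen on C2. C2 is doubly bonded to C3, C3 is joined to C1, and C1 carries the ketone oxygen O4 and the methyl-bearing benzene ring. In the product C9 is bonded to O4, and C2 has become an aldehyde carbon. The chain between the two oxygens rewrites itself as well: C2-O6 rises to a double bond, C1-C3 rises to a double bond, O4-C1 drops to a single bond and C3-C2 drops to a single bond. As drawn, from left to right, this step is a 1,5-shift of an acyl group between the two oxygens of an enol ester of a 1,3-dicarbonyl compound.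

The saddle point and the minima on both sides were optimised at B3LYP-D3(BJ)/def2-SVP, and every other level in these notes is a single point on those structures. Open questions for later me: how high is the barrier at the level of the geometry? What do the single points give for this saddle point, and how far does each stand from the geometry's own number? And the reaction energy at each of these levels?

The level is B3LYP-D3(BJ)/def2-SVP in the gas phase and the energies are given in electronic energy, unless something else is named; a barrier is counted from the reactant at its lowest located minimum. For the step above, the calculation finds a 13.0 kcal/mol barrier in electronic energy above the reactant at its lowest located minimum at B3LYP-D3(BJ)/def2-SVP in the gas phase. Swapping the basis set alone gives a single point with a 13.7 kcal/mol barrier in electronic energy above the reactant at its lowest located minimum at B3LYP-D3(BJ)/def2-TZVP//B3LYP-D3(BJ)/def2-SVP in the gas phase. Keeping that basis set and taking another functional, the computed result is a 15.9 kcal/mol barrier in electronic energy above the reactant at its lowest located minimum at ωB97M-V/def2-TZVP//B3LYP-D3(BJ)/def2-SVP in the gas phase. Another functional and another basis set again make up the last single point, which carries a 16.4 kcal/mol barrier in electronic energy above the reactant at its lowest located minimum at ωB97X-D/6-311+G(d,p)//B3LYP-D3(BJ)/def2-SVP in the gas phase.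

Now the two ends of the step, in the same order of levels. Product against reactant, the geometry's own level has a reaction energy in electronic energy between the separate, relaxed molecules of the two sides at B3LYP-D3(BJ)/def2-SVP in the gas phase that comes to 0.9 kcal/mol. The basis-set swap brings a reaction energy in electronic energy between the separate, relaxed molecules of the two sides at B3LYP-D3(BJ)/def2-TZVP//B3LYP-D3(BJ)/def2-SVP in the gas phase that comes to 1.7 kcal/mol. The second single point brings a reaction energy in electronic energy between the separate, relaxed molecules of the two sides at ωB97M-V/def2-TZVP//B3LYP-D3(BJ)/def2-SVP in the gas phase that comes to 2.2 kcal/mol. The third brings a reaction energy in electronic energy between the separate, relaxed molecules of the two sides at ωB97X-D/6-311+G(d,p)//B3LYP-D3(BJ)/def2-SVP in the gas phase that comes to 2.3 kcal/mol.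

Back to the saddle point, with each single point held against the level of the geometry. For the basis-set swap, set against B3LYP-D3(BJ)/def2-SVP, B3LYP-D3(BJ)/def2-TZVP//B3LYP-D3(BJ)/def2-SVP moves the barrier, counted from the reactant at its lowest located minimum, by 0.7 kcal/mol, which counts as about the same, both in electronic energy in the gas phase. For the other functional on that basis set, set against B3LYP-D3(BJ)/def2-SVP, ωB97M-V/def2-TZVP//B3LYP-D3(BJ)/def2-SVP raises the barrier, counted from the reactant at its lowest located minimum, by 2.9 kcal/mol, both in electronic energy in the gas phase. For the last single point, set against B3LYP-D3(BJ)/def2-SVP, ωB97X-D/6-311+G(d,p)//B3LYP-D3(BJ)/def2-SVP raises the barrier, counted from the reactant at its lowest located minimum, by 3.4 kcal/mol, both in electronic energy in the gas phase.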